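I have two bonds to make in `O=[C:8]=[C:1](Cl)Cl.COC(OC)[C:2]#[C:4]C(F)(F)F>>COC(OC)[C:2]1=[C:4](C(F)(F)F)[C:8](=O)[C:1]1(Cl)Cl`: C1-C2 and C8-C4. Nothing has to break outright. C1-C8 is a double bond in the reactant and drops to a single bond in the product. C4-C2 is a triple bond on the left and a double bond on the right. Now the substituents. C8 carries the oxygen, and C1 carries both chlorines. On the other reactant, C2 carries the carbon with two methoxy groups, and C4 carries the trifluoromethyl group. C1, C2, C4 and C8 end up in a four-membered ring. That settles the connectivity.

As drawn, from left to right, this step is a [2+2] cycloaddition of a ketene with an alkyne to a cyclobutenone.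

Now the energy. I work from one set of structures: the saddle point and the minima on both sides were optimised at B3LYP-D3(BJ)/def2-SVP, and every other level here is a single point on those geometries. One convention next: the setting, unless another is named: electronic energy, B3LYP-D3(BJ)/def2-SVP, the gas phase, with a barrier measured from the separated molecules. I have three questions. How high is the saddle point? How much energy comes free across the step? How far do those two numbers differ from level to level?

I start at the geometry's own level. The calculation finds a barrier of 11.6 kcal/mol in electronic energy above the separated molecules at B3LYP-D3(BJ)/def2-SVP in the gas phase. For the step as a whole, it has a reaction energy of -61.6 kcal/mol in electronic energy between the separate, relaxed molecules of the two sides at B3LYP-D3(BJ)/def2-SVP in the gas phase.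

Next I keep the functional and change the basis set. This single point yields a barrier of 10.2 kcal/mol in electronic energy above the separated molecules at B3LYP-D3(BJ)/6-31G(d)//B3LYP-D3(BJ)/def2-SVP in the gas phase. Its counterpart for the whole step is a reaction energy of -62.4 kcal/mol in electronic energy between the separate, relaxed molecules of the two sides at B3LYP-D3(BJ)/6-31G(d)//B3LYP-D3(BJ)/def2-SVP in the gas phase. Going from B3LYP-D3(BJ)/def2-SVP to B3LYP-D3(BJ)/6-31G(d)//B3LYP-D3(BJ)/def2-SVP, in electronic energy in the gas phase, lowers the barrier, counted from the separated molecules, by 1.4 kcal/mol.

Now I change the functional and return to the basis set I started with. Here I get a barrier of 16.4 kcal/mol in electronic energy above the separated molecules at ωB97X-D/def2-SVP//B3LYP-D3(BJ)/def2-SVP in the gas phase. Beside it stands a reaction energy of -66.4 kcal/mol in electronic energy between the separate, relaxed molecules of the two sides at ωB97X-D/def2-SVP//B3LYP-D3(BJ)/def2-SVP in the gas phase. Going from B3LYP-D3(BJ)/def2-SVP to ωB97X-D/def2-SVP//B3LYP-D3(BJ)/def2-SVP, in electronic energy in the gas phase, raises the barrier, counted from the separated molecules, by 4.8 kcal/mol.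

I stay with that functional and change the basis set again. The computed saddle point now lies at a barrier of 18.4 kcal/mol in electronic energy above the separated molecules at ωB97X-D/6-311+G(d,p)//B3LYP-D3(BJ)/def2-SVP in the gas phase. For the two ends of the step I note a reaction energy of -61.2 kcal/mol in electronic energy between the separate, relaxed molecules of the two sides at ωB97X-D/6-311+G(d,p)//B3LYP-D3(BJ)/def2-SVP in the gas phase. Going from B3LYP-D3(BJ)/def2-SVP to ωB97X-D/6-311+G(d,p)//B3LYP-D3(BJ)/def2-SVP, in electronic energy in the gas phase, raises the barrier, counted from the separated molecules, by 6.8 kcal/mol.

One level remains, and I take it the same way. The single point there comes out with a barrier of 18.7 kcal/mol in electronic energy above the separated molecules at ωB97M-V/def2-TZVP//B3LYP-D3(BJ)/def2-SVP in the gas phase. Across the step it has a reaction energy of -58.3 kcal/mol in electronic energy between the separate, relaxed molecules of the two sides at ωB97M-V/def2-TZVP//B3LYP-D3(BJ)/def2-SVP in the gas phase. Going from B3LYP-D3(BJ)/def2-SVP to ωB97M-V/def2-TZVP//B3LYP-D3(BJ)/def2-SVP, in electronic energy in the gas phase, raises the barrier, counted from the separated molecules, by 7.1 kcal/mol.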